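I start from the step as drawn: `C[Se@@:5](=[O:3])[CH2:7]/[CH:4]=[CH:1]/C1CCC1>>C[Se:5][O:3][C@@H:1](C1CCC1)[CH:4]=[CH2:7]`. The forecaster thought that nothing would need to stretch far here. It reasoned that Se5, O3, C1, C4 and C7 would close a ring of five atoms.

As drawn, from left to right, this step is a [2,3]-sigmatropic rearrangement of an allylic sulfoxide or selenoxide (the Mislow-Evans type).

I read the drawing for myself. Se5 carries a methyl group, O3 and the allyl arm through C7. C1 carries the cyclobutyl ring. C1-O3 forms and C7-Se5 breaks. C4-C7 rises to a double bond, and C1-C4 and Se5-O3 drop to single bonds. In the product, O3 sits between C1 and Se5.

Back to the forecast. The forecaster reasoned that selenium would let go of C7 cheaply. It thought that O3 would be strongly polarized and ready to attack C1. The forecaster expected a strong selenium-oxygen single bond in the product. It inferred that the product should lie well below the reactant. It reasoned that such a step should reach its transition state before the midpoint. The forecaster concluded that the transition state would be early. C1-O3 should still be long there, and C7-Se5 should be stretched only modestly beyond its normal length. The forecaster expected an easy step overall. It guessed one figure for the barrier and one for each of those two lengths.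

Now I turn to the calculation. I need energies. Barriers are counted from the minimum at the reactant end of the path; unless something else is named they are given in electronic energy, in the gas phase, at ωB97M-V/def2-TZVP//B3LYP-D3(BJ)/def2-SVP. I begin with the two ends of the path. The step comes with a reaction energy of -15.8 kcal/mol in electronic energy between the minima at the two ends of the path at ωB97M-V/def2-TZVP//B3LYP-D3(BJ)/def2-SVP in the gas phase. Does anything sit between those ends? The path runs in one stage.

Then the climb itself. In the calculation the step costs a 15.1 kcal/mol barrier in electronic energy above the minimum at the reactant end of the path at ωB97M-V/def2-TZVP//B3LYP-D3(BJ)/def2-SVP in the gas phase. The blind forecast of 12.0 kcal/mol for the barrier in electronic energy above the minimum at the reactant end of the path at ωB97M-V/def2-TZVP//B3LYP-D3(BJ)/def2-SVP in the gas phase came out 3.1 kcal/mol too low.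

I move on to geometry and take the forming bond. I anchor it with C1-O3 at 1.43 Å at the product end of the path. The optimised saddle point has C1-O3 at 2.14 Å at the transition state. The forecast of 2.15 Å for C1-O3 came out 0.01 Å too long, which counts as a hit.

The breaking bond comes next. My anchor here is C7-Se5 at 2.05 Å at the reactant end of the path. The computed saddle point has C7-Se5 at 2.52 Å at the transition state. The forecast of 2.35 Å for C7-Se5 came out 0.17 Å too short.

Lengths are settled. I go on to the electrons. By bond order is meant the Wiberg bond order in the IAO basis, by charge the IAO charge, at B3LYP-D3(BJ)/def2-SVP. Selenium carries 1.06 e on Se5 at the reactant end of the path, set beside 0.74 e on Se5 at the transition state. For C7 I note -0.39 e on C7 at the reactant end of the path, set beside -0.29 e on C7 at the transition state.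

Now the bonds at the saddle point, one pair at a time. The two drawn bonds show a C1-O3 bond order of 0.31 and a C7-Se5 bond order of 0.40. Inside the allyl unit I find a C4-C7 bond order of 1.44 and a C1-C4 bond order of 1.47. Between selenium and oxygen sits an Se5-O3 bond order of 1.16.

I put those orders on a scale from one end of the path to the other. I take the forming bond. C1-O3 stands at 30% of its change in bond order. I take the breaking bond. C7-Se5 stands at 48% of its change in bond order. One figure remains. The two forming and breaking bonds have made 39% of their change in bond order on average.

That leaves the look of the transition state. The blind forecast that the transition state would be early holds: the transition state is early.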